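`Cl[B:9](Cl)[CH2:6]/[CH:7]=[CH:1]/Oc1ccccc1>>Cl[B:9](Cl)[C@@H:1](Oc1ccccc1)[CH:7]=[CH2:6]`

`C[Si](C)(C)/[CH:1]=[CH:7]/[CH2:6][B:9](Cl)Cl>>C[Si](C)(C)[C@H:1]([CH:7]=[CH2:6])[B:9](Cl)Cl`

The pair shown is made of two reactions of a single class: from left to right as drawn, a 1,3-borotropic shift of an allylboron compound each time.

The phenoxy member and the trimethylsilyl member share one skeleton: a chain of three carbon atoms, C6, C7 and C1, and a boron atom, B9, that carries two chlorine atoms. On the left-hand side of each reaction, B9 is bonded to the methylene carbon C6, and a double bond joins C7 to C1. On the right-hand side, B9 is bonded to C1, and C6 is a terminal methylene carbon doubly bonded to C7. Between the two sides, the B9-C1 bond forms and the B9-C6 bond breaks. The C6-C7 bond rises to a double bond, and the C7-C1 bond drops to a single bond. On the right-hand side C1 has four different substituents and is a stereocentre, drawn in one configuration. The one group that is changed sits on C1: a phenoxy group, bonded through its oxygen atom, in the phenoxy member, and a trimethylsilyl group, bonded through its silicon atom, in the trimethylsilyl member. On the left-hand side this group stands on an alkene carbon at the end of the chain remote from B9. On the right-hand side it shares C1 with B9.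

One definition serves both members: right-hand side less left-hand side, taken between the reactant and the product, each at its lowest located minimum; the four reaction energies are electronic energies, computed at B3LYP-D3(BJ)/def2-SVP; the four numbers rest on the structures optimised in the gas phase; a difference of 1.0 kcal/mol or less is too close to call; above that, the lower reaction energy is the more negative or less positive one.

In the gas phase, 5.8 kcal/mol is computed as the reaction energy of the phenoxy member, -5.6 kcal/mol as that of the trimethylsilyl member; the two differ by 11.4 kcal/mol, with the trimethylsilyl member the lower.

The phenoxy member has a reaction energy of 5.7 kcal/mol in a conductor-like polarizable continuum model of toluene, the trimethylsilyl member one of -5.8 kcal/mol; the difference comes to 11.5 kcal/mol, and the lower value belongs to the trimethylsilyl member.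

The difference, the trimethylsilyl member's reaction energy less the phenoxy member's, is itself a reaction energy: that of a formal exchange, the trimethylsilyl member's reaction run forwards and the phenoxy member's run backwards.

On going from the gas phase to the conductor-like model of toluene the reaction energy of the phenoxy member shifts by -0.1 kcal/mol, the one of the trimethylsilyl member by -0.2 kcal/mol; the difference reads -11.4 kcal/mol in the gas phase and -11.5 kcal/mol in the conductor-like model of toluene and so changes by 0.1 kcal/mol.

From 89 reactions of this class 88 pairs were formed and counted: a reaction energy shifts by 0.2 kcal/mol in the median, a difference by 0.2 kcal/mol (sizes only); eight in ten differences change by 0.4 kcal/mol at most; of 69 pairs with a lower member in the gas phase, that member is still the lower in the conductor-like model of toluene in 69, the other one in none, and the call is too close in none; that count includes this pair.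

If a further pair from the class is to be judged, estimate the difference in the conductor-like model of toluene by the one in the gas phase; eight times out of ten the two lie within 0.4 kcal/mol; in 69 of the 69 ranked pairs the lower member stays the same; in this class one reaction energy alone shifts no more than a difference changes: 0.2 kcal/mol against 0.2 kcal/mol in the median; the 0.4 kcal/mol reflects how the differences scatter, not how accurate the continuum model is.

This pair's own difference changes by 0.1 kcal/mol between the two settings, within the rule's 0.4 kcal/mol; and the trimethylsilyl member keeps the lower reaction energy from the gas phase to the conductor-like model of toluene.

How often such an estimate holds was counted on some computed cases of the class; for further cases it may hold less often.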